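`NO[C:4](N)=[O:8].C[NH:7][NH2:1]`

The forecaster pictured the step as a double hydrogen transfer from a hydrazine to a carbonyl group, with H7 expected to carry hydride character and H1 expected to carry proton character.

The drawn structures give the frame for that thought. The reactants are `C[NH:7][NH2:1]` and `NO[C:4](N)=[O:8]`. In the hydrazine, H7 is bonded to N7, the nitrogen that bears the methyl group, and H1 is bonded to N1. In the other reactant, C4 is bonded to O8, to an amino group and to an aminooxy group. The products are `[H]/[N:1]=[N:7]/C` and `NO[CH:4](N)[OH:8]`. Between reactants and products N7-H7 breaks and N1-H1 breaks, while H7-C4 forms and H1-O8 forms. N7-N1 rises to a double bond, and C4-O8 drops to a single bond. The reacting atoms form a ring of six atoms at the transition state.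

The forecaster reasoned that the carbonyl group would be stabilised by donation from its amino nitrogen and its aminooxy oxygen, so that C4 should be a poor hydride acceptor. It reasoned that all of this stabilisation would be lost in the product, and that the new nitrogen-nitrogen pi bond would be weak. The forecaster argued that transfers of this kind to simple aldehydes or ketones would set the scale, and that this acceptor should demand more. It thought that attraction between the two molecules would take something off the figure again. The forecaster concluded that the transition state should resemble the products, a late one. Delivery of H7 to C4 was expected to be the hard part and to build negative charge on O8. The forecaster inferred that an alkoxide-like O8 would pull H1 across, so that H1 should lie closer to O8 than to N1 at the transition state. H1-O8 should then be somewhat longer than a finished hydroxyl bond, and N1-H1 should be stretched.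

The RGD1 data set gives the saddle point and the energies: electronic energies at B3LYP-D3/TZVP in the gas phase, each side as the set optimised it, each molecule on its own. Ours, on the set's geometries, are the bond orders (Wiberg, IAO basis) and the IAO charges, at B3LYP-D3(BJ)/def2-SVP. The set assigned the saddle point to this reaction with a trained classifier, and it reports no path followed from it at a DFT level. The geometry around H1 is the place to begin. The optimised saddle point has H1-O8 measuring 1.35 Å at the transition state. On this distance: the forecast of 1.15 Å for H1-O8 came out 0.20 Å too short. The bond of the same hydrogen to nitrogen appears as N1-H1 measuring 1.16 Å. The forecast of 1.38 Å for N1-H1 came out 0.22 Å too long. The other hydrogen, H7, shows N7-H7 measuring 1.53 Å and H7-C4 measuring 1.23 Å. The two bonds from nitrogen to hydrogen can be set side by side: N1-H1 at the transition state, 1.16 Å, is shorter than N7-H7, 1.53 Å.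

The bond orders say how far each bond has changed between the reactant picture and the product picture. For the pair of bonds at H7, N7-H7 has made 68% of its change in bond order at the transition state, and H7-C4 has made 67% of its change in bond order. For the pair at H1, N1-H1 has made 37% of its change in bond order, and H1-O8 has made 37% of its change in bond order. Among the two forming bonds, the bond order of H1-O8 at the transition state, 0.31, is smaller than that of H7-C4, 0.61. Among the two breaking bonds, the bond order of N1-H1 at the transition state, 0.59, is larger than that of N7-H7, 0.30. H7-C4 is further along than H1-O8 at the transition state, and N7-H7 is further along than N1-H1 at the transition state. The two bonds that change only their order complete the ring, and the calculation finds an N7-N1 bond order of 1.46 at the transition state and a C4-O8 bond order of 1.25. The four forming and breaking bonds have made 52% of their change in bond order on average, and the same picture carries a synchronicity of 0.80 at the transition state. As to the look of the transition state, the blind forecast that the transition state would be late does not hold: the transition state is central.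

The energies remain. The step as a whole has a reaction energy of 30.8 kcal/mol. The back reaction faces a reverse barrier of 22.2 kcal/mol above the separate products. In the forward direction the data set's energies give a barrier of 53.0 kcal/mol above the separate reactants. For the barrier, the blind forecast of 52.0 kcal/mol for the barrier came out 1.0 kcal/mol too low, which counts as a hit.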